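The first thought on seeing the structures goes to the five-membered ring on the right of this drawing: `Clc1ccc([C:5]#[N+:3][S-:1])cc1.C/[CH:4]=[CH:8]\C=O>>C[C@H:4]1[C:5](c2ccc(Cl)cc2)=[N:3][S:1][C@H:8]1C=O`.

As drawn, from left to right, this step is a 1,3-dipolar cycloaddition of a nitrile sulfide to an alkene.

Partner A is `[S-:1][N+:3]#[C:5]c1ccc(Cl)cc1`, which bears S1, N3 and C5, and partner B is `C/[CH:4]=[CH:8]\C=O`, which bears C4 and C8.

In partner A, N3 lies between S1 and C5, and the chlorophenyl ring stands on C5. In partner B, C4 and C8 are the two carbons of the double bond, with the methyl group on C4 and the aldehyde group on C8. C5-C4 and S1-C8 form, and these two new bonds close the ring. Going round the ring of the product, one meets S1, N3, C5, C4 and C8 in that order.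

The forecaster reasoned that the dipole should donate into the empty orbital of the alkene. The largest lobe of that orbital was expected at C4. The forecaster inferred that C5 should engage C4 and that this carbon contact should be the tighter one. The forecaster argued that sulfur is large and makes long bonds to carbon, so the S1-C8 contact should stay the longer of the two. The forecaster judged the dipole reactive and the alkene activated, so the electronic part of the barrier should be moderate. It reasoned that bringing two molecules into one should add a large entropy cost, and that this cost should make up the bulk of the free-energy barrier. The forecaster concluded that both forming bonds should remain far from their final lengths at the saddle point. It inferred that the transition state should lie early on the path.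

Now to the saddle point itself. The calculation locates one with a single imaginary frequency of 325i cm-1, and the path has a single stage.

Start with the two contacts that have to become bonds. On the carbon side, the optimised structure has C5-C4 at 2.21 Å at the transition state, and the path ends with C5-C4 at 1.53 Å at the product end of the path. The blind forecast of 2.20 Å for C5-C4 at the transition state came out 0.01 Å too short, which counts as a hit.

The sulfur contact shows S1-C8 at 2.78 Å, and the path ends with S1-C8 at 1.87 Å at the product end of the path. For this contact, the blind forecast of 2.55 Å for S1-C8 at the transition state came out 0.23 Å too short.

The next question is how much bonding exists at those distances. On how far the bonds have come, by bond order is meant the Wiberg bond order in the IAO basis, by charge the IAO charge, at B3LYP-D3(BJ)/def2-SVP. The new contacts carry a C5-C4 bond order of 0.31 at the transition state and an S1-C8 bond order of 0.20. Of the bonds already present in the partners, the saddle point has a C5-N3 bond order of 2.09 and a C4-C8 bond order of 1.54. The two forming bonds show a synchronicity of 0.80 at the transition state. Of the stretching of the two forming bonds in the imaginary mode, C5-C4 makes up 78%. C5-C4 stands at 32% of its change in bond order at the transition state, and S1-C8 stands at 21% of its change in bond order. The two forming bonds have made 27% of their change in bond order on average. The blind forecast that the transition state would be early holds: the saddle point is early.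

Next comes the traffic of electrons between the two molecules. Between the frontier orbitals, the gap from the HOMO of partner B to the LUMO of partner A at B3LYP-D3(BJ)/def2-SVP, 4.8 eV, is larger than the gap from the HOMO of partner A to the LUMO of partner B at B3LYP-D3(BJ)/def2-SVP, 4.0 eV. In terms of charge, partner A has given up 0.08 e of charge at the transition state, and partner B has taken up 0.08 e of charge at the transition state. The sulfur atom shows S1 with a charge of -0.09 e at the reactant end of the path and S1 with a charge of 0.09 e at the transition state.

What remains is the energy. For all that comes now, the level is ωB97M-V/def2-TZVP//B3LYP-D3(BJ)/def2-SVP in the gas phase and the energies are given in free energy (harmonic, 1 atm), unless something else is named; a barrier is counted from the separated molecules. The bill at the saddle point has three entries: the cost of bending each partner into shape and the return from their contact. The 14.4 kcal/mol of electronic energy to distort partner A, the 5.5 kcal/mol of electronic energy to distort partner B and the electronic interaction energy of -17.0 kcal/mol between them add up to the barrier of 2.9 kcal/mol in electronic energy above the separated molecules at B3LYP-D3(BJ)/def2-SVP in the gas phase.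

The step as a whole closes with a reaction energy in free energy (harmonic, 1 atm) between the separate, relaxed molecules of the two sides at ωB97M-V/def2-TZVP//B3LYP-D3(BJ)/def2-SVP in the gas phase that comes to -31.6 kcal/mol. For the climb to the saddle point, the calculation arrives at a 21.1 kcal/mol barrier in free energy (harmonic, 1 atm) above the separated molecules at ωB97M-V/def2-TZVP//B3LYP-D3(BJ)/def2-SVP in the gas phase. The blind forecast of 20.0 kcal/mol for the barrier in free energy (harmonic, 1 atm) above the separated molecules at ωB97M-V/def2-TZVP//B3LYP-D3(BJ)/def2-SVP in the gas phase came out 1.1 kcal/mol too low, which counts as a hit.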